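In `O=[C:4]1[N:5](O)[C:3](=O)[CH2:2]1>>O=[C:4]=[CH2:2].O=[C:3]=[N:5]O` the bonds that have to break are C2-C3 and N5-C4. Its class: steps of two public data sets, computed anew, in which bonds between the same elements form, break and change their order in the same pattern.

The reactant, `O=[C:4]1[CH2:2][C:3](=O)[N:5]1O`, is a neutral four-membered ring made of C2, C3, N5 and C4, read in that order round the ring. C2 is a methylene carbon: it carries two hydrogens and is bonded to C3 and to C4. C3 and C4 are carbonyl carbons, each with one oxygen double-bonded outside the ring, and each is bonded to C2 and to N5. N5 sits between the two carbonyl carbons and carries a hydroxy group, whose oxygen is the third atom on the nitrogen. The ring has no other substituent.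

The two bonds that break share no atom and stand on opposite sides of the ring. The other two sides, C2-C4 and N5-C3, remain, and each is a single bond in the reactant. The ring comes apart into two fragments, with no atom passing from one to the other: the two hydrogens remain on C2, and the hydroxy group remains on N5. At the saddle point the reacting atoms form a ring of four atoms.

One product is ketene, `[CH2:2]=[C:4]=O`: C2-C4 rises to a double bond, and C4 now bears two double bonds, one to C2 and one to its oxygen. The other is an isocyanate, `O=[C:3]=[N:5]O`: N5-C3 rises to a double bond, and C3 now bears two double bonds, one to N5 and one to its oxygen.

Both barriers are electronic energies in the gas phase, counted from the minimum at the reactant end of the path, on geometries from B3LYP-D3(BJ)/def2-SVP. The barrier of this step: 48.2 kcal/mol at M06-2X/def2-TZVP; 48.9 kcal/mol at ωB97M-V/def2-TZVP; the move, +0.7 kcal/mol. Among the 85 steps of its class computed alike the median move is +0.6 kcal/mol; between -0.3 kcal/mol and +1.7 kcal/mol lie eight of ten: this step lies inside that span. A next step of this class computed alike: its barrier at M06-2X/def2-TZVP plus the class's median, give or take 1.1 kcal/mol, is what to expect at ωB97M-V/def2-TZVP: it held in eight of ten or more of these steps. For this step the sum is 48.8 kcal/mol and the barrier at ωB97M-V/def2-TZVP 48.9 kcal/mol: 0.1 kcal/mol apart, within the allowance; taken as it is, the barrier at M06-2X/def2-TZVP misses that at ωB97M-V/def2-TZVP by 0.7 kcal/mol; this step is itself among the 85 steps counted.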